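Bonds to make and break, by label, in `CC(=O)/[CH:5]=[N+:9](/C)[O-:2].FC(F)(F)[C:8]#[CH:7]>>CC(=O)[C@@H:5]1[N:9](C)[O:2][CH:7]=[C:8]1C(F)(F)F`: C5-C8 and O2-C7 are the two that form, and none of the bonds drawn on the left is lost outright. As drawn, from left to right, this step is a 1,3-dipolar cycloaddition of a nitrone to an alkyne. Note to self, the remaining changes: C5-N9 drops to a single bond and C8-C7 drops to a double bond. N9-O2 is a single bond as drawn on both sides of the arrow.

Now the partners. In the nitrone, C5 carries one hydrogen and an acetyl group and is double-bonded to N9. N9 carries a methyl group and O2, and it has the formal positive charge. O2 is terminal and has the formal negative charge. The reacting ends of this molecule are C5 and O2, with N9 between them. The other molecule is a terminal alkyne: C7 carries a hydrogen, C8 carries a trifluoromethyl group, and a triple bond joins them.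

Watch the pairing as drawn: C5, the carbon with the acetyl group, bonds to C8, the carbon with the trifluoromethyl group, while O2 bonds to C7, the carbon with the hydrogen. The acetyl group and the three carbon-fluorine bonds are drawn the same on both sides.

The product is a neutral five-membered ring containing O2, N9, C5, C8 and C7, with both formal charges gone. C5 is now a stereocentre, and the trifluoromethyl group stands on the ring's double bond at C8. At the saddle point the reacting atoms form a ring of five atoms, and the acetyl carbonyl group is s-trans to the reacting C5-N9 double bond.

Counted from the separated molecules: electronic energies, gas phase, geometries from B3LYP-D3(BJ)/def2-SVP throughout. At M06-2X/def2-TZVP this step's barrier is 10.1 kcal/mol, at ωB97M-V/def2-TZVP 8.9 kcal/mol: a move by -1.2 kcal/mol. Of its class 194 steps are computed alike: for them that move has a median of -1.2 kcal/mol, and eight of ten lie between -1.9 kcal/mol and -0.8 kcal/mol: this step lies inside that span. The barrier at M06-2X/def2-TZVP with the class's median added came within 0.7 kcal/mol of the barrier at ωB97M-V/def2-TZVP in eight of ten or more of these steps: allow for as much on a next step of the class. For this step too the sum came within the allowance: 8.9 kcal/mol, 0.0 kcal/mol from its barrier at ωB97M-V/def2-TZVP.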